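`c1cc([CH:8]=[CH2:1])cs1.FC(F)(F)[C:10](=[O:3])[O:2][OH:4]`

The bonds to be made are C1-O4, C8-O4 and H4-O3, and the bonds to be broken are O4-H4 and O4-O2, in the reaction `c1cc([CH:8]=[CH2:1])cs1.FC(F)(F)[C:10](=[O:3])[O:2][OH:4]>>c1cc([C@H:8]2[CH2:1][O:4]2)cs1.FC(F)(F)[C:10]([OH:3])=[O:2]`. As drawn, from left to right, this step is an epoxidation of an alkene by a peracid (the Prilezhaev reaction).

What are the two molecules? The alkene `[CH2:1]=[CH:8]c1ccsc1` is a thiophene ring with a vinyl group on a ring carbon that is separated from the sulfur by one further ring carbon. C8 is the vinyl carbon joined to the ring, and it bears one hydrogen. C1 is the methylene end of the vinyl group, and it bears two hydrogens. The peracid `[O:3]=[C:10]([O:2][OH:4])C(F)(F)F` has a trifluoromethyl group on C10. C10 also bears O3 as its carbonyl oxygen and O2 by a single bond. O2 is joined to O4, and O4 carries H4.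

What changes at the alkene? C1-C8 drops to a single bond. C1-O4 forms and C8-O4 forms, so the one oxygen O4 is now bonded to both alkene carbons.

What changes in the peracid? O4-O2 breaks, which parts O4 from the rest of the peracid. O4-H4 breaks as well, and H4-O3 forms in the same step. O2-C10 rises to a double bond, and C10-O3 drops to a single bond.

What is new in the products? The molecule `c1cc([C@H:8]2[CH2:1][O:4]2)cs1` has a three-membered ring of C1, C8 and O4, with the thiophene ring on C8, whose bonds stay as drawn. The acid `[O:2]=[C:10]([OH:3])C(F)(F)F` has O2 as its carbonyl oxygen and O3 as its hydroxyl oxygen.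

Gas phase, electronic energies, barriers from the separated molecules; the geometries come from B3LYP-D3(BJ)/def2-SVP.

+11.1 kcal/mol: by so much this step's barrier moves from B3LYP-D3(BJ)/def2-SVP, 5.7 kcal/mol, to ωB97M-V/def2-TZVP, 16.8 kcal/mol. In its class, 149 steps computed alike, the same change comes to +12.4 kcal/mol in the median and to between +10.9 kcal/mol and +13.4 kcal/mol in eight of ten: this step lies inside that span. The barrier at B3LYP-D3(BJ)/def2-SVP with the class's median added came within 1.5 kcal/mol of the barrier at ωB97M-V/def2-TZVP in eight of ten or more of these steps: allow for as much on a next step of the class. This step's own sum, 18.1 kcal/mol, misses its barrier at ωB97M-V/def2-TZVP by 1.3 kcal/mol: within the allowance.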